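`N[NH:6][CH2:4][C@@H:3](N)[OH:5]>>N[NH:6][C@@H:3](N)[CH2:4][OH:5]`

As drawn, the chain is a hydrazino group on a methylene carbon, joined to a carbon that bears an amino group and a hydroxyl group. In the product the hydrazino nitrogen and the hydroxyl oxygen have changed places on the two carbons. C3-N6 forms, C4-O5 forms, C3-O5 breaks and C4-N6 breaks. The four reacting atoms close a ring of four atoms at the transition state.

Reactant end of the path, transition state, product end: in that order, the Wiberg orders (IAO basis, at B3LYP-D3(BJ)/def2-SVP) of the bonds that change: C3-N6 0.04, 0.30, 0.99; C4-O5 0.03, 0.36, 0.99; C3-O5 0.94, 0.18, 0.03; C4-N6 1.02, 0.42, 0.02.

C3-O5 is the bond from the amino-bearing carbon to the hydroxyl oxygen, and C3-N6 joins that same carbon to the inner nitrogen of the hydrazino group. In the calculation, at the transition state C3-O5, which breaks, has gone through 83% of its change in bond order, the most among the bonds that form or break, and C3-N6, which forms, through 27%, the least.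

C4 is the methylene carbon, bonded to N6 in the reactant and to O5 in the product. The transition state has a single imaginary frequency of 818i cm-1; of the stretching of the four forming and breaking bonds in that mode C4-O5 and C4-N6 make up the largest shares, 41% and 41%.

Again reactant end, transition state, product end of the path: the labelled atoms' IAO charges, at B3LYP-D3(BJ)/def2-SVP, in e: C3 0.18, 0.11, 0.08; O5 -0.55, -0.77, -0.53; C4 -0.15, -0.08, -0.04; N6 -0.31, -0.41, -0.32.

O5 keeps its hydrogen on both sides of the drawing and passes from one carbon of the chain to its neighbour. The computed charges show that O5 is more negative at the transition state than at either end of the path: by 0.22 e than at the reactant end, by 0.24 e than at the product end.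

Taken together, the labelled atoms bear more charge, whatever its sign, at the transition state than at either end of the path.

Reactant end of the path, transition state, product end: in that order, the sum of the Wiberg orders of the changing bonds that end at one atom: O5 (C4-O5 and C3-O5): 0.97, 0.54, 1.02, the transition state's the lowest of the three.

Of every 100 labelled atoms, in the steps computed for this set as this one was, that have two or more changing bonds and are more negative at the transition state than at either end of the path, the sum of these bonds' orders is lowest at the transition state, by 0.10 or more against both ends, in 95, neither lowest nor highest by that much in 5, and highest in 0; O5 is one of the 95 with the lowest sum at the transition state.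

For this exchange of the hydroxyl and hydrazino groups across the bond between C3 and C4, the calculation gives a barrier in electronic energy above the minimum at the reactant end of the path at ωB97M-V/def2-TZVP//B3LYP-D3(BJ)/def2-SVP in the gas phase that comes to 91.9 kcal/mol.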